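Look at what sits on the reacting atoms in `c1n[cH:1][n:7][n:6][cH:2]1.c1cncc([C:3]#[CH:8])c1>>c1cncc(-[c:3]2[cH:2]cn[cH:1][cH:8]2)c1.[N:6]#[N:7]`. On the left stands `c1[cH:2][n:6][n:7][cH:1]n1`, a six-membered ring with three nitrogens. C1 and C2 each carry one hydrogen, and they face each other across that ring. C1 has N7 on one side and the third ring nitrogen on the other; C2 has N6 on one side and the ring's remaining carbon on the other. N6 and N7 are bonded to each other. The partner, `[CH:8]#[C:3]c1cccnc1`, is a pyridine ring with an alkyne on it. C3 is attached to a ring carbon, and C8 is the end of the alkyne, with its one hydrogen. One carbon separates the ring nitrogen of that pyridine from the carbon that holds the alkyne.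

Now read across the arrow. C2-C3 and C1-C8 form, C2-N6 and N7-C1 break, and N6 and N7 leave as `N#N`. What stays behind is `c1cncc(-[c:3]2[cH:2]cn[cH:1][cH:8]2)c1`, in which a new six-membered ring with one nitrogen hangs on the old pyridine through C3.

The step drawn here, read from left to right, is a Diels-Alder reaction of a triazine or pyridazine with an alkyne in which dinitrogen leaves in the same kinetic step. From the saddle point the path followed at this level leads down to the aromatic ring and dinitrogen and passes the bicyclic adduct's geometry without stopping at a minimum.

As someone deciding whether to try a reaction, I have three questions. How high is the barrier at this saddle point? How far does that number differ when the energy is taken at another level on the same structures? And what does the reaction energy read at each of those levels?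

The saddle point and the minima on both sides were optimised at B3LYP-D3(BJ)/def2-SVP, and every other level here is a single point on those structures. Unless something else is named, barriers are counted from the separated molecules and given in electronic energy, in the gas phase, at B3LYP-D3(BJ)/def2-SVP.

Take the other levels one at a time, each set against the geometry's own level. The first to try is the one whose name opens like the geometry's own. In electronic energy in the gas phase, the change from B3LYP-D3(BJ)/def2-SVP to B3LYP/6-31G(d)//B3LYP-D3(BJ)/def2-SVP raises the barrier, counted from the separated molecules, by 6.9 kcal/mol.

Next comes a different method name with its own basis set. In electronic energy in the gas phase, the change from B3LYP-D3(BJ)/def2-SVP to PBE0-D3(BJ)/def2-TZVP//B3LYP-D3(BJ)/def2-SVP lowers the barrier, counted from the separated molecules, by 1.4 kcal/mol.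

A third name follows. In electronic energy in the gas phase, the change from B3LYP-D3(BJ)/def2-SVP to ωB97M-V/def2-TZVP//B3LYP-D3(BJ)/def2-SVP raises the barrier, counted from the separated molecules, by 3.8 kcal/mol.

The last two levels are one method with two basis sets. In electronic energy in the gas phase, the change from B3LYP-D3(BJ)/def2-SVP to ωB97X-D/6-311+G(d,p)//B3LYP-D3(BJ)/def2-SVP raises the barrier, counted from the separated molecules, by 4.4 kcal/mol. In electronic energy in the gas phase, the change from B3LYP-D3(BJ)/def2-SVP to ωB97X-D/def2-TZVP//B3LYP-D3(BJ)/def2-SVP raises the barrier, counted from the separated molecules, by 5.9 kcal/mol.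

How high, then, is the barrier itself? Level after level on the same structures (the saddle point and the minima on both sides, from B3LYP-D3(BJ)/def2-SVP), the barrier in electronic energy above the separated molecules in the gas phase reads 20.2 kcal/mol at B3LYP-D3(BJ)/def2-SVP, 27.1 kcal/mol at B3LYP/6-31G(d), 18.8 kcal/mol at PBE0-D3(BJ)/def2-TZVP, 24.0 kcal/mol at ωB97M-V/def2-TZVP, 24.6 kcal/mol at ωB97X-D/6-311+G(d,p) and 26.1 kcal/mol at ωB97X-D/def2-TZVP.

Now the far end of the path, with the new ring and the dinitrogen apart from each other. What does the whole change come to? In the same order of levels, the list opens with a -98.7 kcal/mol reaction energy at B3LYP-D3(BJ)/def2-SVP in the gas phase, in electronic energy, between the separate, relaxed molecules of the two sides, and next comes a -95.1 kcal/mol reaction energy at B3LYP/6-31G(d)//B3LYP-D3(BJ)/def2-SVP in the gas phase, in electronic energy, between the separate, relaxed molecules of the two sides. The middle of the list holds a -99.0 kcal/mol reaction energy at PBE0-D3(BJ)/def2-TZVP//B3LYP-D3(BJ)/def2-SVP in the gas phase, in electronic energy, between the separate, relaxed molecules of the two sides and a -101.1 kcal/mol reaction energy at ωB97M-V/def2-TZVP//B3LYP-D3(BJ)/def2-SVP in the gas phase, in electronic energy, between the separate, relaxed molecules of the two sides. The list closes with a -100.4 kcal/mol reaction energy at ωB97X-D/6-311+G(d,p)//B3LYP-D3(BJ)/def2-SVP in the gas phase, in electronic energy, between the separate, relaxed molecules of the two sides and a -100.3 kcal/mol reaction energy at ωB97X-D/def2-TZVP//B3LYP-D3(BJ)/def2-SVP in the gas phase, in electronic energy, between the separate, relaxed molecules of the two sides.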